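The forecaster saw the structures, the bonds that change, the level and the medium, and it saw no number of the calculation. The reaction as drawn is `c1cc(ccc1OCc1cccc(c1)Br)/[CH:7]=[N:11]\c1ccc(cc1)F.C1[N:8](/[CH:2]=[CH:4]/C)[C@H]([C:1]([OH:10])=O)CC1>>c1cc([C@@H:7]([NH:11]c2ccc(cc2)F)[C@H:4](C)/[CH:2]=[N+:8]2/[C@@H](CCC2)[C:1]([O-:10])=O)ccc1OCc1cc(ccc1)Br`. As drawn, the step is an addition of a proline enamine to an imine. In the reactants C7 is doubly bonded to N11, C4 is doubly bonded to C2, N8 is attached to C2, and the acid group on C1 carries H10 on O10. In the product C7-C4 is a new bond, the former H10 is attached to N11, and O10 belongs to a carboxylate group with a negative formal charge. N8 bears the positive formal charge there. Two bonds form, C7-C4 and N11-H10, and H10-O10 breaks. C2-C4 turns into a single bond, N8-C2 rises to a double bond, and N11-C7 falls to a single bond.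

The forecaster pictured a concerted but asynchronous step in a cyclic arrangement. The enamine carbon C4 should attack C7, and the acid should hand H10 to N11 in the same act. The imine was expected to be only moderately electrophilic, since the para-alkoxy group on the aryl ring at C7 should donate electrons into that carbon. The enamine should be a good donor, and protonation of N11 should give strong activation. The forecaster reasoned that charge separation should be costly in the gas phase, since the step builds an iminium carboxylate pair. Close contact of the two charges in the cyclic arrangement should offset part of that cost. Drawing the two partners into a tight ring should cost some further entropy. The forecaster concluded on one value for the free barrier from these points. The forecaster reasoned that the neutral and weakly electrophilic imine would need close approach before the proton moves substantially. C7-C4 should therefore be fairly advanced but long. It reasoned that N11 should become much more basic as C7 is attacked. H10 should then be shared between O10 and N11, with H10-O10 clearly stretched and delivery to N11 incomplete.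

The energies and geometries were taken from the neural network potential OrbMol v2. Numbers mean gas-phase free energy (Grimme's treatment of low modes, at 298 K and 1 atm), counted from the complex of the two partners. The computation gives a 24.9 kcal/mol barrier. The blind forecast of 14.0 kcal/mol for the barrier turned out 10.9 kcal/mol too low. The step carries a reaction energy of 13.3 kcal/mol between the minima at either end. Just one starting conformer and arrangement of the partners was followed.

Now the geometry. GFN2-xTB gave the bond orders, of Wiberg's kind. For the new carbon-carbon bond, the saddle point shows C7-C4 with a bond order of 0.36 at the saddle point and C7-C4 measuring 2.17 Å at the saddle. The forecast of 2.05 Å for C7-C4 was 0.12 Å too short. The product has C7-C4 of length 1.58 Å at the product end. Around the bonds of the enamine and the imine, the saddle point shows C2-C4 with a bond order of 1.36 in the transition state, N8-C2 with a bond order of 1.41 and N11-C7 with a bond order of 1.35. At the carboxyl group the same structure has O10-C1 with a bond order of 1.43. The two bonds to H10 remain. On the nitrogen side the saddle point has N11-H10 with a bond order of 0.80 and N11-H10 measuring 1.05 Å in the transition state. The product has N11-H10 at 1.02 Å at the path's end. On the oxygen side the reactant has an H10-O10 distance of 0.98 Å at the reactant end. The saddle point has H10-O10 with a bond order of 0.09 in the transition structure and H10-O10 measuring 1.64 Å at the saddle point. The guess of 1.20 Å for H10-O10 came out 0.44 Å too short. The potential approximates ωB97M-V/def2-TZVPD. A correction fitted to DFT on related steps lowered the energy of the saddle point by three tenths of a kcal/mol.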